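How far does the barrier of this step depend on the calculation behind it, and what can I allow for on a next step of its kind?

Good question, and we start from the groups around the reacting atoms, as drawn in `C[C:5](=[O:2])[SiH2:1]c1ccc(Br)cc1>>C[C:5][O:2][SiH2:1]c1ccc(Br)cc1`. On the left stands the reactant, `C[C:5](=[O:2])[SiH2:1]c1ccc(Br)cc1`. C5 is a carbonyl carbon: it bears a methyl group, a double bond to O2 and a single bond to Si1. Si1 bears two hydrogens and a phenyl ring beside its bond to C5, and that ring carries a bromine atom para to silicon. Among the three labelled atoms, C5 stands in the middle, bonded to both others. As drawn, from left to right, this step is a 1,2-shift of silicon from carbon to oxygen in an acylsilane.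

Now read the labels across the arrow. Three bonds change among these three atoms. The Si1-O2 bond forms. The Si1-C5 bond breaks. The C5-O2 bond drops to a single bond. The ring carries no label: its carbons and its bromine atom take part in none of these changes, and the methyl group stays on C5.

The product is `C[C:5][O:2][SiH2:1]c1ccc(Br)cc1`. What is new in it is the link through oxygen: O2 now stands in the middle, bonded to C5 and to Si1. Si1 bears O2 in place of C5 and has four bonds on both sides of the arrow. C5 now has two bonds as drawn, to its methyl group and to O2. Neither structure carries a formal charge.

On geometries from B3LYP-D3(BJ)/def2-SVP throughout: electronic energies in the gas phase, with barriers from the reactant at its lowest located minimum. Between B3LYP-D3(BJ)/def2-SVP and B3LYP-D3(BJ)/def2-TZVP this step's barrier moves by -3.6 kcal/mol: from 34.8 kcal/mol to 31.2 kcal/mol. The class's own record, 43 steps computed alike: a median move of -3.6 kcal/mol, eight of ten from -3.9 kcal/mol to -3.2 kcal/mol: this step lies inside that span. A next step of this class computed alike: its barrier at B3LYP-D3(BJ)/def2-SVP plus the class's median, give or take 0.4 kcal/mol, is what to expect at B3LYP-D3(BJ)/def2-TZVP: it held in eight of ten or more of these steps. On this step itself 34.8 kcal/mol with the median added gives 31.2 kcal/mol, 0.0 kcal/mol from the 31.2 kcal/mol at B3LYP-D3(BJ)/def2-TZVP: within that allowance; taken as it is, the barrier at B3LYP-D3(BJ)/def2-SVP misses that at B3LYP-D3(BJ)/def2-TZVP by 3.6 kcal/mol; this step is one of the 43 steps counted.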